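The carbon and oxygen of the bonds to be broken carry their atom labels in the reaction as drawn: `C=C(C)/N=[CH:7]/[OH:5]>>C=C(C)N=[C:7]=[O:5].[H][H]`. A hydrogen-hydrogen bond forms, a carbon-hydrogen bond breaks, a hydrogen-oxygen bond breaks and a carbon-oxygen single bond becomes a double bond: this pattern the step shares with the other members of its class, steps that start from one molecule, all from two public data sets, all recomputed alike. Membership goes by the changing bonds and by which of them share an atom, not by what else the molecule bears; the largest member has 9 non-hydrogen atoms. In the reactant, C7 is the carbon of a carbon-nitrogen double bond. It bears H7 directly and also the oxygen O5, and O5 in turn bears H5. The two hydrogens that have to meet sit on neighbouring atoms, joined by the single bond C7-O5. The nitrogen at the other end of that double bond carries an isopropenyl group: a carbon with a methyl group and a terminal methylene on it. In the step, C7-H7 breaks and O5-H5 breaks, and H5-H7 forms as a new bond between the two hydrogens, which leave as a hydrogen molecule. At the saddle point the reacting atoms C7, O5, H5 and H7 form a ring of four atoms. C7-O5 rises to a double bond. The organic product is isopropenyl isocyanate, in which C7 bears no hydrogen and has double bonds to the nitrogen and to O5, and O5 is a terminal oxygen with nothing else on it. Electronic energies in the gas phase, barriers from the minimum at the reactant end of the path; both levels on geometries from B3LYP-D3(BJ)/def2-SVP. 79.2 kcal/mol at M06-2X/def2-TZVP, 78.0 kcal/mol at ωB97M-V/def2-TZVP: this step's barrier moves by -1.2 kcal/mol between the two. For that change the class's median is -1.8 kcal/mol over 106 steps computed alike; eight of ten lie between -2.7 kcal/mol and -1.4 kcal/mol; this step lies over the upper end of that span. What carries over to a next step computed alike is the barrier at M06-2X/def2-TZVP plus the class's median, with an allowance of 0.9 kcal/mol, as an estimate of the barrier at ωB97M-V/def2-TZVP: eight of ten or more of the counted steps lay inside. If nothing is added, this step's barrier at M06-2X/def2-TZVP is 1.2 kcal/mol off the one at ωB97M-V/def2-TZVP; once the median is added the distance is 0.6 kcal/mol (the sum: 77.4 kcal/mol): within the allowance; that allowance is the span's longer side from the median: a step can lie beyond the end nearer the median and within the allowance. This step belongs to the 106 steps counted.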